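Question: for the step `c1cc([C:5]([CH:4]=[CH2:3])=[N+:9]=[N-:7])co1>>c1cc([C:5]2=[CH:4][CH2:3][N:7]=[N:9]2)co1`, where on the path does the transition state lie, how high is the barrier, and what is the reaction energy?

The step drawn here, read from left to right, is a 1,5-electrocyclisation of a vinyldiazo compound to a 3H-pyrazole.

The answer starts at the reactant end of the path, with `c1cc([C:5]([CH:4]=[CH2:3])=[N+:9]=[N-:7])co1`. C5 is the centre of this molecule. It carries the furan ring, the vinyl arm and the diazo group. The vinyl arm consists of C4 and C3, with a double bond between them and C3 as the methylene end. The diazo group consists of N9 and N7: N9 is bonded to C5 and bears the formal positive charge, while N7 is the terminal atom and bears the formal negative charge. C3 and N7 share no bond here; each is the outer atom of its arm.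

On the other side stands `c1cc([C:5]2=[CH:4][CH2:3][N:7]=[N:9]2)co1`. This product holds a new five-membered ring beside the furan ring. The atoms of the new ring run C5, C4, C3, N7, N9 and back to C5. The formal charges of the diazo group are gone from the drawing, and the furan ring is drawn alike on both sides.

The bond orders are of Wiberg's kind, in the IAO basis. Setting the two drawings against each other, one bond forms: C3-N7 closes the ring. C4-C5 rises to a double bond, and C3-C4 and C5-N9 each drop to a single bond. C3 holds two hydrogens on both sides, and C4 holds one.

What follows is electronic energy at B3LYP-D3(BJ)/def2-SVP in the gas phase wherever nothing else is named, with each barrier counted from the minimum at the reactant end of the path. The path runs in one stage. The bond to watch along it is C3-N7. 3% into the stretch of the path in which the bonds change, the electronic energy at B3LYP-D3(BJ)/def2-SVP in the gas phase stands at 13.2 kcal/mol above the minimum at the reactant end of the path; C3-N7 is 2.59 Å long (bond order 0.13).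

Where does the transition state lie? The transition state comes at 40% of the stretch of the path in which the bonds change. Judged by how far the bond changes have come, the transition state is early.

At which point of the path has C3-N7 reached the middle of its change? C3-N7 reaches half of its change at 48% of the stretch of the path in which the bonds change.

How high is the barrier? The calculation gives a 22.9 kcal/mol barrier in electronic energy above the minimum at the reactant end of the path at B3LYP-D3(BJ)/def2-SVP in the gas phase. Alongside it stands a 23.8 kcal/mol barrier in electronic energy above the minimum at the reactant end of the path at ωB97M-V/def2-TZVP//B3LYP-D3(BJ)/def2-SVP in the gas phase.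

Back at the transition state, C3-N7 is the bond to read. 40% into the stretch of the path in which the bonds change, the electronic energy at B3LYP-D3(BJ)/def2-SVP in the gas phase stands at 22.9 kcal/mol above the minimum at the reactant end of the path; C3-N7 is 2.23 Å long (bond order 0.43).

The point at 40% of that stretch is not the path's end: its energy stands 33.6 kcal/mol above the minimum at the product end of the path. For the step as a whole, the calculation finds a -10.7 kcal/mol reaction energy in electronic energy between the minima at the two ends of the path at B3LYP-D3(BJ)/def2-SVP in the gas phase.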